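We begin with the bonds to be made and broken, named by their labels, and here is the reaction that carries them: `Fc1cc(F)cc([C:4]([CH:9]=[C:10]=[O:5])=[O:1])c1.C[C:3]#[CH:6]>>C[c:3]1[c:10](=[O:5])[cH:9][c:4](-c2cc(F)cc(F)c2)[o:1][cH:6]1`. Which bonds are new? O1-C6 forms and C10-C3 forms. Which bonds are lost outright? None: every other change in this step is a change of bond order.

Now take the structures one at a time, and keep your eye on the labels. The left-hand molecule, `[O:5]=[C:10]=[CH:9][C:4](=[O:1])c1cc(F)cc(F)c1`, is a ketene. C10 is double-bonded to O5 and also to C9, and C9 is joined to C4, the carbonyl carbon that holds O1 and the difluorophenyl ring. The other molecule, `[CH:6]#[C:3]C`, is propyne: C3 bears the methyl group, and C6 bears the terminal hydrogen.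

Which atom of the triple bond goes to which end of the ketene? The labels tell you. The carbonyl oxygen O1 bonds to C6, the hydrogen-bearing carbon, and the ketene carbon C10 bonds to C3, the methyl-bearing carbon.

Now walk round the new ring, atom by atom: O1, C4, C9, C10, C3, C6, and back to O1. That makes six atoms, so a six-membered ring closes. What happens along the way? O1-C4 drops to a single bond, C4-C9 rises to a double bond, C9-C10 drops to a single bond, and C6-C3 drops to a double bond. And what is left on C10? O5 stays there as the ring's carbonyl oxygen. You end at the pyranone `C[c:3]1[cH:6][o:1][c:4](-c2cc(F)cc(F)c2)[cH:9][c:10]1=[O:5]`, with the difluorophenyl ring on C4, the methyl group on C3, and O1 between C4 and C6.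

How high is the barrier on the way to that ring?

Each number in a solvent rests on single points at the gas-phase geometries, in electronic energy at B3LYP-D3(BJ)/def2-SVP, and is set against the gas phase; the barrier is counted from the complex of the two partners; up to 0.5 kcal/mol counts as about the same. The calculation gives a barrier of 20.9 kcal/mol in the gas phase. With the conductor-like model, acetonitrile raises the barrier by 2.2 kcal/mol; toluene raises it by 1.2 kcal/mol. With SMD, acetonitrile raises the barrier by 2.5 kcal/mol; toluene raises it by 1.2 kcal/mol. Which of the two continuum models is used, the conductor-like one or SMD, moves the barrier by no more than 0.5 kcal/mol for either solvent. Charges are IAO charges. The labelled atoms are O1, C4, C9, C10 and O5 of the ketene and C3 and C6 of the propyne, and at them O1-C6 and C10-C3 form, O1-C4 and C9-C10 drop to single bonds, C6-C3 drops to a double bond, and C4-C9 rises to a double bond. Signs aside, the labelled atoms bear 0.21 e less charge at the transition state than at the reactant end of the path. Of every 100 steps computed alike whose labelled atoms bear over 0.10 e less charge, signs aside, at the transition state, acetonitrile in the conductor-like model lowers the barrier in 31, leaves it about the same in 35 and raises it in 34: this step is one of the 34 with the higher barrier; in SMD acetonitrile raises this step's barrier.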